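I take the step as drawn: `[CH:2]#[CH:4].C1COC([S:1][OH:9])O1>>C1COC([S@:1]([CH:4]=[CH2:2])=[O:9])O1`. Partner A is `[CH:2]#[CH:4]`, which bears C2 and C4, and partner B is `[OH:9][S:1]C1OCCO1`, which bears S1, H9 and O9.

I begin with the frontier orbitals. Partner A has the HOMO of partner A at -8.0 eV at B3LYP-D3(BJ)/def2-SVP and the LUMO of partner A at 1.0 eV at B3LYP-D3(BJ)/def2-SVP. Partner B has the HOMO of partner B at -6.3 eV at B3LYP-D3(BJ)/def2-SVP and the LUMO of partner B at -0.2 eV at B3LYP-D3(BJ)/def2-SVP. Two gaps can be formed from these four levels. The gap from the HOMO of partner B to the LUMO of partner A at B3LYP-D3(BJ)/def2-SVP, 7.3 eV, is smaller than the gap from the HOMO of partner A to the LUMO of partner B at B3LYP-D3(BJ)/def2-SVP, 7.7 eV. I note that and turn to the structures.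

The step drawn here, read from left to right, is a syn addition of a sulfenic acid to an alkyne over five centres, giving the vinyl sulfoxide.

Now I read off the bonds. H9 sits on O9 in partner B and on C2 in the product, so O9-H9 breaks and C2-H9 forms. C4-S1 forms as well. The triple bond C2-C4 is drawn as a double bond in the product. Each alkyne carbon carries one hydrogen and no other group. Partner B has a five-membered ring with two oxygens. S1 sits on the ring carbon between those oxygens. O9 stays on S1 throughout, and the product draws it doubly bonded there.

That leaves me several open questions. How long are the three bonds at the saddle point? Where does the saddle point lie on the path? Which partner gives up electrons? I take them in turn.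

The saddle point shows 1.49 Å for C2-H9 and 2.33 Å for C4-S1 and 1.14 Å for O9-H9 at the transition state. For reference, I set beside these a C2-H9 distance of 1.10 Å at the product end of the path and a C4-S1 distance of 1.81 Å, then an O9-H9 distance of 0.98 Å at the reactant end of the path.

Lengths alone leave me wanting a second measure. The charges are IAO charges and the bond orders are of Wiberg's kind, in the IAO basis, at B3LYP-D3(BJ)/def2-SVP. How far has each bond come? At the transition state, O9-H9 and C2-H9 are about equally far along. On average the three forming and breaking bonds stand at 38% of their change in bond order at the transition state. I also note a synchronicity of 0.91 at the transition state. Where does that put the saddle point? The saddle point is early, and the path has a single stage.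

Now the electrons. Which partner gives them up? Partner B has given up 0.18 e of charge at the transition state, and partner A has taken up 0.18 e of charge at the transition state. I check the atom that takes the new carbon partner: the calculation has S1 with a charge of 0.27 e at the reactant end of the path and S1 with a charge of 0.56 e at the transition state.

Next I want the height of the pass. What follows is enthalpy at B3LYP-D3(BJ)/def2-TZVP on geometries from B3LYP-D3(BJ)/def2-SVP in the gas phase, with each barrier counted from the separated molecules, wherever nothing else is named. The climb comes out as a barrier of 8.1 kcal/mol above the separated molecules, in enthalpy at B3LYP-D3(BJ)/def2-TZVP//B3LYP-D3(BJ)/def2-SVP in the gas phase.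

What does it cost to bend each partner into shape? The 17.7 kcal/mol of electronic energy to distort partner A, the 17.8 kcal/mol of electronic energy to distort partner B and the electronic interaction energy of -26.6 kcal/mol between them add up to the barrier of 8.9 kcal/mol in electronic energy above the separated molecules at B3LYP-D3(BJ)/def2-SVP in the gas phase.

Where does the step end? The computed step ends with a reaction energy that comes to -30.9 kcal/mol between the separate, relaxed molecules of the two sides, in enthalpy at B3LYP-D3(BJ)/def2-TZVP//B3LYP-D3(BJ)/def2-SVP in the gas phase.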